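Read from the drawing, the groups at the reacting atoms of `O=c1o[c:8](-c2ccccc2)[cH:7][cH:3][cH:4]1.C[C:2]#[CH:6]>>C[C:2]1=[CH:6][C@H:4]2C(=O)O[C@:8]1(c1ccccc1)[CH:7]=[CH:3]2` differ from one end of each partner to the other. As drawn, from left to right, this step is a Diels-Alder reaction of a 2-pyrone with an alkyne. In the ring partner `O=c1[cH:4][cH:3][cH:7][c:8](-c2ccccc2)o1`, C8 bears the phenyl group and is bonded directly to the ring oxygen. C4, at the other end of the reacting stretch, carries one hydrogen and is bonded to the carbonyl carbon of the ring. Between these two termini lie C7 and C3, each with one hydrogen. The ring of this molecule is six-membered, made of five carbons and one oxygen, and the carbonyl carbon stands between C4 and the ring oxygen. In the alkyne `[CH:6]#[C:2]C`, C2 bears the methyl group, C6 carries one hydrogen, and these two atoms share the triple bond.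

The labels show how the partners pair up: C4 meets C6, the end of the alkyne that carries hydrogen, and C8 meets C2, the end that carries the methyl group. The new bond C4-C6 forms, and the new bond C8-C2 forms. These are the two bonds that form in this step, and no bond breaks in the reaction as drawn. Within the atoms of the starting ring, C4-C3 drops to a single bond, C7-C8 drops to a single bond, and C3-C7 rises to a double bond. C6-C2 goes from a triple bond to a double bond.

The product is `C[C:2]1=[CH:6][C@@H:4]2[CH:3]=[CH:7][C@@:8]1(c1ccccc1)OC2=O`. A six-membered ring of carbons runs through C4, C3, C7, C8, C2 and C6. The carbonyl carbon and the ring oxygen remain as a two-atom bridge linking C4 and C8, with the carbonyl carbon on C4 and the oxygen on C8. C8 now has four neighbours: the phenyl group, the ring oxygen, C7 and C2. C4 also has four: its hydrogen, the carbonyl carbon, C3 and C6. The methyl group stays on C2, and C6 keeps its hydrogen, so the phenyl group and the methyl group stand on neighbouring atoms of the product.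

How far a bond has come means the share that it has made of its change in Wiberg bond order between the path's two ends; energies are electronic, at B3LYP-D3(BJ)/def2-SVP, in the gas phase, counted from the complex of the two partners. 26.6 kcal/mol up to the saddle point, -24.2 kcal/mol from end to end of the path. At the saddle point C4-C6 measures 2.08 Å (bond order 0.41) and C8-C2 measures 2.38 Å (bond order 0.28). 35%: so far, on the mean, the two forming bonds have come at the saddle point; over 157 steps of the class, computed alike, the median is 33%, and the middle eight tenths run from 31% to 35%: this step lies at the upper edge of that span, within a point of its end. These steps split at their median reaction energy, -31.9 kcal/mol: the more downhill half has its saddle points at a median of 32%, the other half at 34%: in this class the bonds have come less far at the saddle points of the more downhill steps; this step is of the less downhill half. Its class beside two others computed alike, in the order of their median reaction energies; each gives that median and the median of how far the bonds have come at the saddle points: a Curtius rearrangement, 222 steps: -47.6 kcal/mol, 34%; this step's class, 157 steps: -31.9 kcal/mol, 33%; a 1,5-shift of an acyl group between the two oxygens of an enol ester of a 1,3-dicarbonyl compound, 183 steps: +0.3 kcal/mol, 50%. Within 2 points of the median of this step's class: there lie eight of ten or more of its steps, and so much a next step of the class has to allow for; less far the more downhill that next step is. At the more reliable ωB97M-V/def2-TZVP the median reaction energy for the Curtius rearrangement would be about -56 kcal/mol in place of -47.6 kcal/mol.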